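`C[Si](C)(C)[C:7]1=[CH:2][C@@H:5](C)[S:6](=O)(=O)[CH2:3]1`

C5-S6 and C3-S6 have to break in `C[Si](C)(C)[C:7]1=[CH:2][C@@H:5](C)[S:6](=O)(=O)[CH2:3]1>>C[Si](C)(C)[C:7](/[CH:2]=[CH:5]/C)=[CH2:3].O=[S:6]=O`. That makes two bonds lost and no pair of atoms newly joined. The remaining changes sit in the carbon chain: C5-C2 rises to a double bond, C7-C3 rises to a double bond, and C2-C7 drops to a single bond. The reactant is a five-membered ring. C7 carries the trimethylsilyl group, C5 carries the methyl group, C3 is a methylene, and S6 carries two oxygens. Once both sulfur-carbon bonds are gone, S6 leaves with those oxygens as `O=S=O`, and the carbons stay behind as the open chain `C=C(/C=C/C)[Si](C)(C)C`. As drawn, from left to right, this step is a cheletropic loss of sulfur dioxide from a 3-sulfolene to a diene.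

What I want from this step is a clear head about the word barrier, since one saddle point can be quoted as several numbers, all of them correct. How high is the climb from this reactant? What happens to that height as I go from one kind of energy to the next? From where does the count start? And where does the step end up?

Convention for these notes: unless something else is named, an energy here is an electronic energy at ωB97M-V/def2-TZVP on geometries from B3LYP-D3(BJ)/def2-SVP in the gas phase, and a barrier is counted from the reactant at its lowest located minimum. In bare electronic energy, the step has a barrier of 33.2 kcal/mol in electronic energy above the reactant at its lowest located minimum at ωB97M-V/def2-TZVP//B3LYP-D3(BJ)/def2-SVP in the gas phase.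

Zero-point energy is the next kind to bring in. Going from electronic energy to electronic energy with zero-point energy at B3LYP-D3(BJ)/def2-SVP in the gas phase lowers the barrier, counted from the reactant at its lowest located minimum, by 1.9 kcal/mol. With it included, the step shows a barrier of 31.3 kcal/mol in electronic energy with zero-point energy above the reactant at its lowest located minimum at ωB97M-V/def2-TZVP//B3LYP-D3(BJ)/def2-SVP in the gas phase.

Going from electronic energy to enthalpy at B3LYP-D3(BJ)/def2-SVP in the gas phase lowers the barrier, counted from the reactant at its lowest located minimum, by 1.6 kcal/mol. As an enthalpy figure, the step has a barrier of 31.6 kcal/mol in enthalpy above the reactant at its lowest located minimum at ωB97M-V/def2-TZVP//B3LYP-D3(BJ)/def2-SVP in the gas phase.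

Then free energy, with every vibration treated as harmonic. Going from electronic energy to free energy (harmonic, 1 atm) at B3LYP-D3(BJ)/def2-SVP in the gas phase lowers the barrier, counted from the reactant at its lowest located minimum, by 2.2 kcal/mol. In this kind, the step shows a barrier of 31.0 kcal/mol in free energy (harmonic, 1 atm) above the reactant at its lowest located minimum at ωB97M-V/def2-TZVP//B3LYP-D3(BJ)/def2-SVP in the gas phase.

The treatment of low modes after Grimme gives each vibration an entropy between that of a harmonic oscillator and that of a free rotor, closer to the rotor the softer the vibration, while zero-point energy and enthalpy stay harmonic. Going from electronic energy to free energy (low modes after Grimme, 1 atm) at B3LYP-D3(BJ)/def2-SVP in the gas phase lowers the barrier, counted from the reactant at its lowest located minimum, by 2.3 kcal/mol. With that treatment, the step has a barrier of 30.9 kcal/mol in free energy (low modes after Grimme, 1 atm) above the reactant at its lowest located minimum at ωB97M-V/def2-TZVP//B3LYP-D3(BJ)/def2-SVP in the gas phase.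

The standard state is the remaining switch, and I note both free energies at the molar one. The harmonic treatment gives a barrier of 31.0 kcal/mol in free energy (harmonic, 1 M) above the reactant at its lowest located minimum at ωB97M-V/def2-TZVP//B3LYP-D3(BJ)/def2-SVP in the gas phase. The treatment after Grimme gives a barrier of 30.9 kcal/mol in free energy (low modes after Grimme, 1 M) above the reactant at its lowest located minimum at ωB97M-V/def2-TZVP//B3LYP-D3(BJ)/def2-SVP in the gas phase.

Now the starting point. Left of the arrow stands one molecule, so the count has no pair of partners to separate. Counted from the path's own starting point, the step has a barrier of 33.2 kcal/mol in electronic energy above the minimum at the reactant end of the path at ωB97M-V/def2-TZVP//B3LYP-D3(BJ)/def2-SVP in the gas phase.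

Last, where the step leads. The step ends with a 16.0 kcal/mol reaction energy in electronic energy between the minima at the two ends of the path at ωB97M-V/def2-TZVP//B3LYP-D3(BJ)/def2-SVP in the gas phase. The step also has a 2.4 kcal/mol reaction energy in electronic energy between the minima at the two ends of the path at B3LYP-D3(BJ)/def2-SVP in the gas phase.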